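On the drawn triene `[CH2:2]=[CH:4]/[C:1](=[CH:11]\[CH:7]=[CH:8]/[CH3:5])C(=O)OCC` the ethoxycarbonyl group sits on C1, the chain carbon that also carries the vinyl branch ending in C2. The other member, `C=C/C(=C\C=C/C)c1cccc(C(F)(F)F)c1`, has a 3-(trifluoromethyl)phenyl group on that same carbon and differs in nothing else. The step as drawn is `CCOC(=O)/[C:1]([CH:4]=[CH2:2])=[CH:11]/[CH:7]=[CH:8]\[CH3:5]>>CCOC(=O)[C:1](=[CH:4]/[CH3:2])/[CH:11]=[CH:7]\[CH:8]=[CH2:5]`. H5 leaves the methyl end C5 and lands on the vinyl end C2: H5-C5 breaks and H5-C2 forms. C5-C8, C7-C11 and C1-C4 each rise to a double bond, while C8-C7, C11-C1 and C4-C2 each drop to a single bond. C1 makes no bond to hydrogen in this step. It stands two bonds from C2 and four bonds from C5.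

The forecaster pictured negative charge gathering on alternate chain atoms at the transition state, with C1 among them. A group on C1 that could take up this charge by conjugation should help the transition state more than the reactant. The forecaster judged the ester group a strong and compact acceptor able to lie flat with the chain. The aryl ring would be a weaker acceptor, and its meta trifluoromethyl group could pass on no charge through the ring. The ring would also have to turn to conjugate. The forecaster concluded that the ethoxycarbonyl member would have the lower barrier and guessed the size of the gap.

Barriers are counted from the reactant at its lowest located minimum; unless something else is named they are given in electronic energy, in the gas phase, at ωB97M-V/def2-TZVP//B3LYP-D3(BJ)/def2-SVP. On the direction, the blind forecast that the ethoxycarbonyl member would have the lower barrier holds: the barrier in electronic energy above the reactant at its lowest located minimum at ωB97M-V/def2-TZVP//B3LYP-D3(BJ)/def2-SVP in the gas phase for the 3-(trifluoromethyl)phenyl member, 27.8 kcal/mol, is higher than that for the ethoxycarbonyl member, 25.8 kcal/mol. The blind forecast of 2.0 kcal/mol for the gap by which the ethoxycarbonyl member would lie below the other, both barriers taken in electronic energy above the reactant at its lowest located minimum at ωB97M-V/def2-TZVP//B3LYP-D3(BJ)/def2-SVP in the gas phase, came out exactly right, which counts as a hit. From one member to the other, the barrier in electronic energy above the reactant at its lowest located minimum at ωB97M-V/def2-TZVP//B3LYP-D3(BJ)/def2-SVP in the gas phase of the 3-(trifluoromethyl)phenyl member lies 2.0 kcal/mol above that of the ethoxycarbonyl member.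

Now the two transition states. By bond order is meant the Wiberg bond order in the IAO basis, at B3LYP-D3(BJ)/def2-SVP. Start with the new bond to hydrogen, H5-C2, and then the old one, H5-C5. H5-C5 and H5-C2 are about equally far along at the transition state of the ethoxycarbonyl member, and at the transition state of the 3-(trifluoromethyl)phenyl member, H5-C5 and H5-C2 are about equally far along. Setting the members side by side, the two members are about the same in the mean share of their change in bond order that the two forming and breaking bonds have made, the share of its change in bond order that H5-C2 has made, the share of its change in bond order that H5-C5 has made and the synchronicity, all at the transition state. The transition state is central in both members. At the end of the step, the reaction energy in electronic energy between the separate, relaxed molecules of the two sides at ωB97M-V/def2-TZVP//B3LYP-D3(BJ)/def2-SVP in the gas phase for the ethoxycarbonyl member, -2.1 kcal/mol, is lower than that for the 3-(trifluoromethyl)phenyl member, 0.9 kcal/mol. For comparison, the barrier in electronic energy above the reactant at its lowest located minimum at B3LYP-D3(BJ)/def2-SVP in the gas phase for the 3-(trifluoromethyl)phenyl member, 21.8 kcal/mol, is higher than that for the ethoxycarbonyl member, 20.7 kcal/mol.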